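Two molecules meet here. The diene `[CH2:5]=[CH:1][C:6](=[CH2:7])C1CC1` has a chain of four carbons in the order C5, C1, C6, C7. C5 and C7 are methylene ends, C1 carries one hydrogen, and C6 carries a cyclopropyl group. That group therefore stands directly beside the end C7, while C1 separates it from the end C5. The second molecule, `C[N:2]=[O:8]`, has a methyl group on N2, and N2 is double-bonded to O8.

Two bonds form in every case, and the reacting atoms form a ring of six atoms at the transition state. The fork lies in which diene end meets which atom of the second molecule. In the para pairing C5-N2 and C7-O8 form, giving `C[N:2]1[CH2:5][CH:1]=[C:6](C2CC2)[CH2:7][O:8]1`. In the meta pairing C7-N2 and C5-O8 form, giving `C[N:2]1[CH2:7][C:6](C2CC2)=[CH:1][CH2:5][O:8]1`. In both pairings N2-O8 drops to a single bond, C1-C6 rises to a double bond, and C5-C1 and C6-C7 drop to single bonds. Each pairing goes by two names, endo and exo, which makes four paths from the same starting structures.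

The forecaster reasoned that the cyclopropyl group would act as a mild donor toward the diene. It reasoned that the reactive orbital coefficient would concentrate on C7. The forecaster thought that nitrogen would be the electrophilic end of the second molecule and that the best pairing would put N2 on C7 and O8 on C5. The forecaster expected that both meta paths would lie below both para paths. It expected that endo would lie slightly below exo within each pairing. It judged that the barriers would rise from endo meta through exo meta and endo para to exo para.

As to the energies, the level is ωB97M-V/def2-TZVP//B3LYP-D3(BJ)/def2-SVP in the gas phase and the energies are given in electronic energy, unless something else is named; a barrier is counted from the separated molecules. On the sequence of the four barriers, the blind forecast that the barriers would rise in the order the endo meta path, the exo meta path, the endo para path and the exo para path does not hold: in rising order of the barrier in electronic energy above the separated molecules at ωB97M-V/def2-TZVP//B3LYP-D3(BJ)/def2-SVP in the gas phase: the endo meta path, 12.5 kcal/mol; the endo para path, 14.2 kcal/mol; the exo meta path, 20.8 kcal/mol, and the exo para path, 21.6 kcal/mol, about the same.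

For the two endo paths, the endo meta path is favoured over the endo para path, of the paths computed; the barrier in electronic energy above the separated molecules at ωB97M-V/def2-TZVP//B3LYP-D3(BJ)/def2-SVP in the gas phase of the endo meta path lies 1.7 kcal/mol below that of the endo para path. Within the meta pairing, the barrier in electronic energy above the separated molecules at ωB97M-V/def2-TZVP//B3LYP-D3(BJ)/def2-SVP in the gas phase of the exo meta path lies 8.3 kcal/mol above that of the endo meta path. Across both names and both pairings, the barrier in electronic energy above the separated molecules at ωB97M-V/def2-TZVP//B3LYP-D3(BJ)/def2-SVP in the gas phase of the endo meta path lies 9.1 kcal/mol below that of the exo para path. On the product side, in rising order of the reaction energy in electronic energy between the separate, relaxed molecules of the two sides at ωB97M-V/def2-TZVP//B3LYP-D3(BJ)/def2-SVP in the gas phase: the endo para path, -36.3 kcal/mol, and the exo para path, -36.3 kcal/mol, and the endo meta path, -36.1 kcal/mol, and the exo meta path, -36.1 kcal/mol, about the same.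

The transition states come next, and bond orders are Wiberg bond orders in the IAO basis and charges are IAO charges, at B3LYP-D3(BJ)/def2-SVP. The transition state is early in all four paths. Counting the new bonds on the endo side, the two forming bonds have made 29% of their change in bond order on average at the transition state of the endo meta path, and the two forming bonds have made 30% of their change in bond order on average at the transition state of the endo para path. For the two exo paths, the two forming bonds have made 38% of their change in bond order on average at the transition state of the exo meta path, and the two forming bonds have made 38% of their change in bond order on average at the transition state of the exo para path.

Within single paths the two new bonds can be compared with each other. In the meta pairing, at the transition state of the endo meta path, C5-O8 is less advanced than C7-N2, and at the transition state of the exo meta path, C7-N2 is further along than C5-O8. The para pairing adds one case: C5-N2 is further along than C7-O8 at the transition state of the endo para path. One measure of that balance is the synchronicity, and in rising order of the synchronicity at the transition state: the endo meta path, 0.45; the endo para path, 0.53; the exo meta path, 0.69; the exo para path, 0.82.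

Does the share of bond change made at the transition state go along with the barrier?

Among the four paths, in every pair that differs in both, the lower barrier in electronic energy above the separated molecules at ωB97M-V/def2-TZVP//B3LYP-D3(BJ)/def2-SVP in the gas phase goes with the smaller mean share of their change in bond order that the two forming bonds have made at the transition state; in one further pair the barrier differs though that share does not.

The charge on N2 is the second quantity to look at: in rising order of the charge on N2 at the transition state: the exo para path, 0.04 e, and the exo meta path, 0.05 e, about the same; the endo meta path, 0.09 e, and the endo para path, 0.10 e, about the same.

Does this charge go along with the barrier?

Among the four paths, in every pair that differs in both, the lower barrier in electronic energy above the separated molecules at ωB97M-V/def2-TZVP//B3LYP-D3(BJ)/def2-SVP in the gas phase goes with the more positive charge on N2 at the transition state; in one further pair the barrier differs though that charge does not.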